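The pentafluoroethyl member: `C[C@:2](C(F)(F)C(F)(F)F)([CH2:7][CH:8]=[CH2:5])[CH:6]=[CH2:9]>>C/[C:2](C(F)(F)C(F)(F)F)=[CH:6]\[CH2:9][CH2:5][CH:8]=[CH2:7]`

The methoxymethyl member: `COC[C@:2](C)([CH2:7][CH:8]=[CH2:5])[CH:6]=[CH2:9]>>COC/[C:2](C)=[CH:6]/[CH2:9][CH2:5][CH:8]=[CH2:7]`

One class holds both reactions shown: taken from left to right as drawn, either one is a Cope rearrangement.

Same reacting skeleton in both, all of it carbon. On the left-hand side, C2 is a quaternary centre carrying a methyl group, the varied group and two arms: a vinyl arm made of C6 and C9, with its double bond between them, and an allyl arm running C7, C8, C5, with its double bond between C8 and C5. On the right-hand side, the same atoms run as one open chain in the order C2, C6, C9, C5, C8, C7, with a double bond at each end of that run.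

Bond changes, once for both: C5-C9 forms. C7-C2 breaks. C8-C7 rises to a double bond. C2-C6 rises to a double bond. C5-C8 drops to a single bond. C6-C9 drops to a single bond.

The one thing to keep straight is the group on C2. In the pentafluoroethyl member, its attached carbon bears two fluorines and a trifluoromethyl group. In the methoxymethyl member, its attached carbon bears two hydrogens and a methoxy group. On the left-hand side, the group sits directly on C2, an end of C7-C2. On the right-hand side, it sits on that same atom, now an end of C2-C6.

The four numbers rest on the structures optimised at B3LYP-D3(BJ)/def2-SVP; gas phase and electronic energy are common to the four reaction energies; both reaction energies are defined alike: the difference between the reactant and the product, each at its lowest located minimum, with the left-hand side subtracted; which member has the lower, that is the more negative, reaction energy is said only for differences above 1.0 kcal/mol.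

At B3LYP-D3(BJ)/def2-SVP the pentafluoroethyl member shows a reaction energy of -4.6 kcal/mol, the methoxymethyl member one of -1.9 kcal/mol: a difference of 2.7 kcal/mol, and the pentafluoroethyl member lies lower.

Taken at B3LYP-D3(BJ)/def2-TZVP, the reaction energy is -6.2 kcal/mol in the pentafluoroethyl member's case and -2.8 kcal/mol in the methoxymethyl member's: a difference of 3.4 kcal/mol, and the pentafluoroethyl member lies lower.

The difference, the methoxymethyl member's reaction energy less the pentafluoroethyl member's, is itself a reaction energy: that of a formal exchange, the methoxymethyl member's reaction run forwards and the pentafluoroethyl member's run backwards.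

From B3LYP-D3(BJ)/def2-SVP to B3LYP-D3(BJ)/def2-TZVP, -1.6 kcal/mol is the shift of the pentafluoroethyl member's reaction energy and -0.9 kcal/mol that of the methoxymethyl member's: the difference goes from +2.7 kcal/mol to +3.4 kcal/mol, a change of 0.7 kcal/mol.

The count for this class covers 249 pairs built from 192 reactions: a pair's difference changes by a median of 0.5 kcal/mol, against 0.5 kcal/mol for a reaction energy alone, both as sizes; in eight pairs out of ten the change is 0.9 kcal/mol or less; a lower member can be named at B3LYP-D3(BJ)/def2-SVP in 184 pairs: at B3LYP-D3(BJ)/def2-TZVP the same member is lower in 166, the other in none, and the call is too close in 18; that count includes this pair.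

For one more pair from the class, carry the difference at B3LYP-D3(BJ)/def2-SVP over unchanged; eight times out of ten the difference at B3LYP-D3(BJ)/def2-TZVP lies within 0.9 kcal/mol of that; in 166 of the 184 ranked pairs the lower member stays the same; single reaction energies are shifted no more than differences in this class: 0.5 kcal/mol against 0.5 kcal/mol in the median; what is measured is the change of level, not the error of either level.

Carried over unchanged, this pair's difference would be off by 0.7 kcal/mol, within the 0.9 kcal/mol allowed; the pentafluoroethyl member stays the lower member, at B3LYP-D3(BJ)/def2-SVP and at B3LYP-D3(BJ)/def2-TZVP.

How often such an estimate holds was counted on some computed cases of the class; for further cases it may hold less often.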